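Two new bonds have to be made in `Fc1c(F)c(F)c([N:1]=[N+:3]=[N-:5])c(F)c1F.C/[CH:6]=[CH:9]/[N+](=O)[O-]>>C[C@@H:6]1[N:1](c2c(F)c(F)c(F)c(F)c2F)[N:3]=[N:5][C@H:9]1[N+](=O)[O-]`: N1-C6 and N5-C9. No bond is drawn as broken outright. C6-C9 and N1-N3 each drop to a single bond. N1 is the azide nitrogen that carries the pentafluorophenyl ring, and it ends up joined to C6, the alkene carbon with the methyl group. N5 is the terminal nitrogen of the azide, and it ends up joined to C9, the carbon with the nitro group. The atoms N1, N3, N5, C9 and C6 then make up a five-membered ring in the product.

As drawn, from left to right, this step is a 1,3-dipolar cycloaddition of an azide to an alkene.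

The saddle point of this step and the minima on both sides were optimised at B3LYP-D3(BJ)/def2-SVP in the gas phase. Every other level in this discussion is a single point on those structures. What does each of those levels do to the barrier of this one saddle point? What barrier does each give, and what reaction energy?

In what comes next, the setting, unless another is named: electronic energy, B3LYP-D3(BJ)/def2-SVP, the gas phase, with a barrier measured from the separated molecules.

The shifts come first, starting with the level that shares its basis set with the geometry's own. Set against B3LYP-D3(BJ)/def2-SVP, B3LYP/def2-SVP//B3LYP-D3(BJ)/def2-SVP raises the barrier, counted from the separated molecules, by 8.6 kcal/mol; both barriers are in electronic energy in the gas phase. Next, functional and basis set both change. Set against B3LYP-D3(BJ)/def2-SVP, M06-2X/6-311+G(d,p)//B3LYP-D3(BJ)/def2-SVP raises the barrier, counted from the separated molecules, by 4.2 kcal/mol; both barriers are in electronic energy in the gas phase. The last single point again changes both. Set against B3LYP-D3(BJ)/def2-SVP, ωB97M-V/def2-TZVP//B3LYP-D3(BJ)/def2-SVP raises the barrier, counted from the separated molecules, by 5.2 kcal/mol; both barriers are in electronic energy in the gas phase.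

Now the barriers themselves, in the same order, opening with the geometry's own level. The calculation gives a 10.7 kcal/mol barrier at B3LYP-D3(BJ)/def2-SVP in the gas phase, in electronic energy, above the separated molecules. Beside it stands a 19.3 kcal/mol barrier at B3LYP/def2-SVP//B3LYP-D3(BJ)/def2-SVP in the gas phase, in electronic energy, above the separated molecules. Then comes a 14.9 kcal/mol barrier at M06-2X/6-311+G(d,p)//B3LYP-D3(BJ)/def2-SVP in the gas phase, in electronic energy, above the separated molecules. The last single point yields a 15.9 kcal/mol barrier at ωB97M-V/def2-TZVP//B3LYP-D3(BJ)/def2-SVP in the gas phase, in electronic energy, above the separated molecules.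

What energy separates the closed ring from the two starting molecules? The geometry's own level brings a -23.7 kcal/mol reaction energy at B3LYP-D3(BJ)/def2-SVP in the gas phase, in electronic energy, between the separate, relaxed molecules of the two sides. Next stands a -15.8 kcal/mol reaction energy at B3LYP/def2-SVP//B3LYP-D3(BJ)/def2-SVP in the gas phase, in electronic energy, between the separate, relaxed molecules of the two sides. Beside these comes a -27.2 kcal/mol reaction energy at M06-2X/6-311+G(d,p)//B3LYP-D3(BJ)/def2-SVP in the gas phase, in electronic energy, between the separate, relaxed molecules of the two sides. The final single point brings a -27.3 kcal/mol reaction energy at ωB97M-V/def2-TZVP//B3LYP-D3(BJ)/def2-SVP in the gas phase, in electronic energy, between the separate, relaxed molecules of the two sides.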